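The two reactions are the 2-fluorophenyl member, `Fc1ccccc1/[N:7]=[CH:8]/[C:2]1=[C:5]([CH3:1])CCC1>>Fc1ccccc1[NH:7]/[CH:8]=[C:2]1/CCC[C:5]1=[CH2:1]`, and the cyclobutyl member, `C1CC(/[N:7]=[CH:8]/[C:2]2=[C:5]([CH3:1])CCC2)C1>>C1CC([NH:7]/[CH:8]=[C:2]2/CCC[C:5]2=[CH2:1])C1`.

One class holds both reactions shown: taken from left to right as drawn, either one is a [1,5] sigmatropic shift of hydrogen from a methyl group, cis to the imine carbon and facing the lone pair of nitrogen, to the nitrogen of a 1-azadiene, giving a dienamine.

Common to both members is a five-membered carbocycle, present on each side of the arrow. On the left-hand side of each reaction stands the reactant: the ring atoms C2 and C5 are joined by a double bond, C5 bears the methyl carbon C1 with its hydrogen H1, and C2 bears the imine carbon C8, which is double-bonded to N7. On the right-hand side stands the dienamine, with the former H1 on N7 and a methylene end at C5. The N-H bond H1-N7 forms, and H1-C1 breaks. As drawn, C1-C5 rises to a double bond, C2-C8 rises to a double bond, C5-C2 drops to a single bond, and C8-N7 drops to a single bond.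

The one group changed from member to member is the substituent on N7: a 2-fluorophenyl group in the 2-fluorophenyl member, a cyclobutyl group in the cyclobutyl member. On each side of the arrow this group stands directly on N7, one of the atoms whose bonds change. In the 2-fluorophenyl member, the fluorine stands on the ring carbon next to the one bonded to N7.

Reaction energies are ranked with their signs, the more negative being the lower, and not ranked at 1.0 kcal/mol or less apart; for both members the reaction energy is taken between the reactant and the product, each at its lowest located minimum, right-hand side less left-hand side; what is compared throughout is the electronic reaction energy at B3LYP-D3(BJ)/def2-SVP; reactants and products keep their gas-phase structures, and the solvent model is applied to these in a single-point calculation.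

Taken in the gas phase, the reaction energy is 3.7 kcal/mol in the 2-fluorophenyl member's case and 6.7 kcal/mol in the cyclobutyl member's, so that the 2-fluorophenyl member lies 3.0 kcal/mol lower.

In a conductor-like polarizable continuum model of toluene, 3.8 kcal/mol is computed as the reaction energy of the 2-fluorophenyl member, 6.5 kcal/mol as that of the cyclobutyl member: the 2-fluorophenyl member is lower in reaction energy by 2.7 kcal/mol.

The difference, the cyclobutyl member's reaction energy less the 2-fluorophenyl member's, is what a formal exchange would cost or give: the cyclobutyl member's reaction forwards together with the 2-fluorophenyl member's backwards.

On going from the gas phase to the conductor-like model of toluene the reaction energy of the 2-fluorophenyl member shifts by +0.1 kcal/mol, the one of the cyclobutyl member by -0.2 kcal/mol; the difference between the two changes by 0.3 kcal/mol, from +3.0 kcal/mol to +2.7 kcal/mol.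

For this class the count runs over 146 pairs, which draw on 120 reactions: a pair's difference changes by a median of 0.5 kcal/mol, against 0.4 kcal/mol for a reaction energy alone, both as sizes; in eight pairs out of ten the change is 0.9 kcal/mol or less; of 95 pairs with a lower member in the gas phase, that member is still the lower in the conductor-like model of toluene in 87, the other one in none, and the call is too close in 8; this pair was itself counted for the class.

In the case of one more pair from this class, take the difference in the conductor-like model of toluene to be its value in the gas phase: within 0.9 kcal/mol of that value eight times out of ten; the ranking is kept in 87 of 95 ranked pairs; for a single reaction energy the median shift, 0.4 kcal/mol, is not above the 0.5 kcal/mol by which a difference changes; whether the continuum model is right in itself, these counts do not say.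

Held against that rule, this pair's difference changes by 0.3 kcal/mol, within the rule's 0.9 kcal/mol; and the 2-fluorophenyl member keeps the lower reaction energy from the gas phase to the conductor-like model of toluene.

How often such an estimate holds was counted on some computed cases of the class; for further cases it may hold less often.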